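The forecaster thought at once of a ring closure in a four-atom chain. In `C[C:6]([C:7](N)=[O:4])=[C:1](O)O` the amide oxygen O4 is doubly bonded to C7, C7 is joined to C6, and C6 is doubly bonded to C1, the carbon that carries two hydroxyl groups. C6 also carries a methyl group and C7 an amino group. In the product `C[C:6]1=[C:7](N)[O:4][C:1]1(O)O` the two ends of this chain are joined, so a ring of four atoms closes. C1-O4 forms, C1-C6 drops to a single bond, C7-C6 rises to a double bond, and C7-O4 drops to a single bond.

The forecaster reasoned that the open chain would give up the conjugation of its amide group on closing. It reasoned that the push from the two hydroxyl groups toward the amide carbonyl would go the same way. The small ring was expected to be a poor trade for all this, so the forecaster expected a costly climb. The forecaster argued that the amino group should make O4 somewhat readier to attack, and it thought that the hydroxyl groups should make C1 a poorer target. Polar help for the closure was therefore expected to be weak. The forecaster also pictured a twisted geometry that the chain would have to adopt on the way to the ring. From the costly product the forecaster inferred that the transition state should look like the ring, with the new carbon-oxygen contact expected to be already short but still longer than an ordinary single bond of that kind.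

Now to the geometry that the calculation finds. In the transition state the reacting atoms form a ring of four atoms, and the path runs in one stage. The calculation gives a C1-O4 distance of 2.00 Å at the transition state, against a C1-O4 distance of 1.54 Å at the product end of the path.

How far have the bonds changed at that point? A word on the measures: the charges are IAO charges and the bond orders are of Wiberg's kind, in the IAO basis, at B3LYP-D3(BJ)/def2-SVP. The calculation gives a bond order of 0.35 for C1-O4 at the transition state, and C1-O4 has covered 44% of the way to its product bond order. Around the rest of the ring it gives a bond order of 1.03 for C1-C6, a bond order of 1.37 for C7-C6 and a bond order of 1.27 for C7-O4. On the two ends that meet, the calculation puts C1 with a charge of 0.46 e at the reactant end of the path and O4 with a charge of -0.51 e. At the saddle point it puts C1 with a charge of 0.58 e at the transition state and O4 with a charge of -0.56 e.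

What does the closure cost? On the convention: unless something else is named, an energy here is an electronic energy at ωB97M-V/def2-TZVP on geometries from B3LYP-D3(BJ)/def2-SVP in the gas phase, and a barrier is counted from the minimum at the reactant end of the path. The calculation gives a barrier of 53.2 kcal/mol in electronic energy above the minimum at the reactant end of the path at ωB97M-V/def2-TZVP//B3LYP-D3(BJ)/def2-SVP in the gas phase. For the step as a whole it gives a reaction energy of 45.5 kcal/mol in electronic energy between the minima at the two ends of the path at ωB97M-V/def2-TZVP//B3LYP-D3(BJ)/def2-SVP in the gas phase.

That leaves the guesses, one by one. On the new bond: the blind forecast of 1.95 Å for C1-O4 at the transition state came out 0.05 Å too short, which counts as a hit. On the place of the saddle point along the path: the blind forecast that the transition state would be late does not hold: the saddle point is central. On the height of the climb: the blind forecast of 38.0 kcal/mol for the barrier in electronic energy above the minimum at the reactant end of the path at ωB97M-V/def2-TZVP//B3LYP-D3(BJ)/def2-SVP in the gas phase came out 15.2 kcal/mol too low.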